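`[Pd+:2](<-[P:3](C)(C)C)(<-[OH:5][B-:6]([c:1]1ccc(F)cc1)(O)O)[c:4]1cn(c(c(c1C)NC(=O)OC1CCCCCC1)=O)Cc1ccc(F)cc1`

Much of this coupling step sits still on both sides of the arrow. Palladium keeps its pyridone ring through C4, and that ring keeps its methyl group, its cycloheptyl carbamate and the para-fluorobenzyl group on its nitrogen. The phosphine stays on the metal too, and O5 stays bonded to both palladium and boron. Here is the step: `[Pd+:2](<-[P:3](C)(C)C)(<-[OH:5][B-:6]([c:1]1ccc(F)cc1)(O)O)[c:4]1cn(c(c(c1C)NC(=O)OC1CCCCCC1)=O)Cc1ccc(F)cc1>>[Pd:2](<-[P:3](C)(C)C)([c:4]1c(C)c(NC(=O)OC2CCCCCC2)c(n(Cc2ccc(cc2)F)c1)=O)(<-[OH:5][B:6](O)O)[c:1]1ccc(cc1)F`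

The step is the transmetalation of an aryl boronate to palladium. Before the arrow, boron carries the fluorophenyl group through C1, along with O5 and a pair of hydroxyl groups, while palladium carries the phosphine, O5 and C4. Energies and geometries were obtained with a neural network potential named OrbMol v2. After the arrow, boron holds only its oxygens, and the fluorophenyl group is the traveller. The bond Pd2-C1 is completed, and C1-B6 is lost. The phosphine is trimethylphosphine, bound through P3.

The drawing leaves a few things open. Does the fluorophenyl ring reach palladium only at the end of the step, or is it already leaning over the metal in the first picture? The drawing leaves it out, but C1 bridges B6 and Pd2 from the start. Which groups face each other round the metal as the transfer happens? At the top of the barrier the four atoms on Pd2 pair off, C1 across from P3 and O5 across from C4.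

How far does each bond in the exchange travel? In the starting form Pd2-C1 is 2.32 Å, at the top of the barrier 2.13 Å, in the final form 2.04 Å. In the starting form C1-B6 is 1.65 Å, at the top of the barrier 2.03 Å. The angle Pd2-C1-B6 is 84° in the starting form and 77° at the top of the barrier.

And what happens to the bonds that stay in place? Pd2-O5 is 2.12 Å in the starting form and 2.15 Å at the top of the barrier. Pd2-P3 goes from 2.23 Å through 2.30 Å at the top of the barrier to 2.37 Å. Pd2-C4 passes from 1.98 Å through 1.99 Å at the top of the barrier to 1.99 Å. The angle C4-Pd2-O5 is 171° in the starting form, 169° at the top of the barrier and 177° in the final form. The potential imitates ωB97M-V in def2-TZVPD.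

What does the transfer cost, and where does it end up? The zero is the first minimum, in gas-phase electronic energy. The fluorophenyl group crosses an 11.9 kcal/mol barrier on its way to the metal. The path was followed from a single initial conformer. The end lies 5.8 kcal/mol below the start. That leaves 17.7 kcal/mol for the reverse step. No further arrangement of the groups round palladium was computed.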